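`[Ni:3]([CH2:5][CH2:6]c1cc(Br)cc(c1O)CNc1c(F)ccc(C(F)(F)F)c1)(<-[P:2](C(C)(C)C)(C(C)(C)C)C)[Cl:1]`

The organic partner is an arylethyl group, held on Ni3 through C5, with its aryl ring on C6. That ring bears a hydroxyl group beside the C6 attachment, an aminomethyl arm beside the hydroxyl group, and a bromine atom para to the hydroxyl group. The nitrogen of the arm carries another benzene ring, with a fluorine atom ortho and a trifluoromethyl group meta to the nitrogen. The step is drawn here: `[Ni:3]([CH2:5][CH2:6]c1cc(Br)cc(c1O)CNc1c(F)ccc(C(F)(F)F)c1)(<-[P:2](C(C)(C)C)(C(C)(C)C)C)[Cl:1]>>[NiH:3]<-1([Cl:1])(<-[CH2:5]=[CH:6]1c1c(c(CNc2cc(C(F)(F)F)ccc2F)cc(c1)Br)O)<-[P:2](C)(C(C)(C)C)C(C)(C)C`. The step is the loss of a beta hydrogen from a nickel alkyl to the metal. At the start Ni3 holds di-tert-butylmethylphosphine and chloride. OrbMol v2 (a neural network potential) yielded the coordinates and energies. Arrows in the drawing mark ligand atoms that lend electrons to the metal, and arrows from neighbouring carbons stand together for one side-on hold. In the drawing Ni3-H6 forms, and C6-H6 breaks; C6 joins Ni3 as part of the bound alkene. In the final form Ni3 holds chloride, the phosphine, the former H6 and the C5-C6 alkene. The drawing omits it, but at the start H6 and C6 are already held by Ni3, an agostic contact.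

The forecaster had the drawing, the kind of step, the method and a note on the starting form, and no number. The forecaster reasoned that the agostic C6-H6 bond already filled the open site on the nickel alkyl, so that much of the approach had been paid for and only a short slide of H6 from C6 onto Ni3 remained, which pointed to a small barrier. It judged that the phosphine, with its tert-butyl groups, would stay in place, leaving the alkene roughly opposite phosphorus and H6 opposite chloride, an acceptable arrangement with a little added crowding. The aryl group seemed helpful at C6, where it eased positive charge as the hydrogen left, and in the product, where it gave a styrene-type alkene, though its bulk was thought to weaken the hold on that alkene somewhat. Any contact between the ortho hydroxyl group and chloride was taken to be present on both sides and to cancel. Overall, the forecaster judged that the lost carbon-hydrogen and nickel-carbon sigma bonds were almost repaid by the nickel-hydride bond and the bound alkene, and it expected a mildly uphill step and a late saddle point, with Ni3-H6 a little longer than in the finished hydride.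

Only this one step of the cycle was calculated. All three points were computed with paired spins, as a singlet. In the starting form Ni3-H6 is 1.61 Å, at the top of the barrier 1.44 Å, in the final form 1.44 Å. In the starting form C6-H6 stands at 1.23 Å. In the starting form Ni3-C6 reads 2.12 Å. In the starting form Ni3-C5 is 1.88 Å, at the top of the barrier 2.01 Å. In the starting form Ni3-P2 is 2.28 Å, at the top of the barrier 2.19 Å, in the final form 2.14 Å. Ni3-Cl1 runs from 2.18 Å through 2.22 Å at the top of the barrier to 2.23 Å. At the top of the barrier C5-C6 reads 1.39 Å; it is 1.47 Å in the starting form and 1.36 Å in the final form. No length is given for C6-H6 at the transition state, where the method is less certain. On Ni3-H6 at the saddle point the forecaster gave 1.50 Å, which is 0.06 Å too long. On Ni3, C5 lies opposite P2 at the start and the former H6 opposite Cl1 at the end; rearranged forms were not computed.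

OrbMol v2 aims to copy ωB97M-V/def2-TZVPD, and a small network taught at this level on like steps corrected the electronic energies. Zero-point energy is left out of the electronic energies, while a hydrogen moves in this step. Barriers are counted from the starting form, as gas-phase electronic energy, where nothing else is named. The step meets a barrier of 2.5 kcal/mol in electronic energy. A single starting conformer stands behind the barrier. For the barrier in electronic energy the forecast came to 5.5 kcal/mol, 3.0 kcal/mol too high. The second minimum sits 1.1 kcal/mol above the first in electronic energy. The forecast of 3.5 kcal/mol for end minus start in electronic energy came out 2.4 kcal/mol too high. The thermal terms stem from the uncorrected potential. The step also carries an activation barrier of 2.4 kcal/mol in free energy (298 K, one atmosphere, low modes after Grimme). The free energy of the step at 298 K comes to 1.3 kcal/mol. One barrier of the step, forward or back, lies near the method's error. The reverse barrier stays below one kcal/mol once zero-point energy is added.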